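The forecaster thought of an insertion on seeing `[CH2:5]=[CH2:8].[H]/N=[C:9](/N)[CH:6]=O>>[H]/N=[C:9](/N)[CH2:5][CH2:8][CH:6]=O`. Partner A is `[H]/N=[C:9](/N)[CH:6]=O`, which bears C6 and C9, and partner B is `[CH2:5]=[CH2:8]`, which bears C5 and C8. As drawn, C6 carries the formyl oxygen and C9 carries the two nitrogens, while C5 and C8 are the two alkene carbons. The structures demand that C6-C9 breaks, that C8-C6 and C5-C9 form, and that C8-C5 drops to a single bond. In the drawn product, C5 and C8 make up a two-carbon chain between the amidine carbon C9 and the aldehyde carbon C6.

The forecaster reasoned that no ring or lone pair would relay electrons around a loop. It argued that four-center shifts of closed-shell molecules should be orbitally disfavored. It expected a barrier beyond what a pericyclic or polar step would show. The forecaster thought that C9 could become a cationic center as C6-C9 stretched. C6 would drift toward acyl anion character in the same process. That polarization should ease the barrier only somewhat. A strong carbon-carbon sigma bond would still have to break, and the conjugation between the amidine and the carbonyl would still be lost. The forecaster reasoned that two sigma bonds in place of one sigma and one pi bond would make the reaction exothermic. That release should pull the transition state toward the middle of the path. The forecaster expected C6-C9 to be clearly stretched at that point. It pictured the new C8-C6 bond at a slightly shorter distance than C6-C9. The forecaster judged the geometry central.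

What follows is electronic energy at ωB97M-V/def2-TZVP on geometries from B3LYP-D3(BJ)/def2-SVP in the gas phase wherever nothing else is named, with each barrier counted from the separated molecules. A preliminary figure is a barrier in electronic energy above the separated molecules at B3LYP-D3(BJ)/def2-SVP in the gas phase that comes to 55.5 kcal/mol. The reference figure is a barrier in electronic energy above the separated molecules at ωB97M-V/def2-TZVP//B3LYP-D3(BJ)/def2-SVP in the gas phase that comes to 58.1 kcal/mol. The blind forecast of 72.0 kcal/mol for the barrier in electronic energy above the separated molecules at ωB97M-V/def2-TZVP//B3LYP-D3(BJ)/def2-SVP in the gas phase was 13.9 kcal/mol too high.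

Part of that climb can be traced to the shapes of the two molecules. Deforming the partners takes 51.0 kcal/mol of electronic energy to distort partner A into its transition-state shape at B3LYP-D3(BJ)/def2-SVP in the gas phase. For the other partner the figure is 10.7 kcal/mol of electronic energy to distort partner B into its transition-state shape at B3LYP-D3(BJ)/def2-SVP in the gas phase. Once both are deformed, the calculation finds an electronic interaction energy of -6.3 kcal/mol between the two distorted partners at the transition state at B3LYP-D3(BJ)/def2-SVP in the gas phase.

The orbitals of the separated partners come next. Partner A has the HOMO of partner A at -6.8 eV at B3LYP-D3(BJ)/def2-SVP and the LUMO of partner A at -2.1 eV at B3LYP-D3(BJ)/def2-SVP. Partner B has the HOMO of partner B at -7.5 eV at B3LYP-D3(BJ)/def2-SVP and the LUMO of partner B at 0.1 eV at B3LYP-D3(BJ)/def2-SVP. Set across each other, these levels give a clear comparison: the gap from the HOMO of partner A to the LUMO of partner B at B3LYP-D3(BJ)/def2-SVP, 7.0 eV, is larger than the gap from the HOMO of partner B to the LUMO of partner A at B3LYP-D3(BJ)/def2-SVP, 5.4 eV.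

The geometry of the optimised structure speaks to the lengths. The new bond on the formyl carbon appears as C8-C6 measuring 1.70 Å at the transition state. The forecast of 2.10 Å for C8-C6 was 0.40 Å too long. The bond that is being broken starts from C6-C9 measuring 1.51 Å at the reactant end of the path and reaches C6-C9 measuring 1.87 Å at the transition state. The forecast of 2.18 Å for C6-C9 was 0.31 Å too long. The remaining new bond shows C5-C9 measuring 2.24 Å, against C5-C9 measuring 1.53 Å at the product end of the path.

Bond orders describe the same structure in electronic terms. The charges are IAO charges and the bond orders are of Wiberg's kind, in the IAO basis, at B3LYP-D3(BJ)/def2-SVP. The path has a single stage. The three bonds in question carry a bond order of 0.67 for C8-C6 at the transition state, a bond order of 0.52 for C6-C9 and a bond order of 0.24 for C5-C9. The alkene bond stands at a bond order of 1.22 for C8-C5. Along the path C5-C9 lags behind C8-C6. In terms of progress, C8-C6 has covered 66% of the way to its product bond order at the transition state, while C6-C9 has covered 46% of the way to its product bond order. For the remaining bond, C5-C9 has covered 24% of the way to its product bond order. On average the three forming and breaking bonds stand at 45% of their change in bond order. The blind forecast that the transition state would be central holds: the transition state is central.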